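At the reactant end of the path two separate molecules lie side by side in a complex, and every bond is still as drawn. The one partner is `N#C[C:5]#[N+:1][O-:4]`, a chain of three reacting atoms: the carbon C5, which carries a cyano group, the positively charged nitrogen N1 and the negatively charged oxygen O4. The other partner is `C[C:6](C)=[CH:9]C=O`. Its carbon C6 bears two methyl groups, and its carbon C9 bears one hydrogen and the aldehyde group. The product is `C[C:6]1(C)[C:5](C#N)=[N:1][O:4][C@H:9]1C=O`, a ring of five atoms in which C6 is bonded to C5 and C9 to O4.

Reading reactants against product gives the list of changes. C5-C6 forms and O4-C9 forms. The bond C5-N1 drops to a double bond. The bond C6-C9 drops to a single bond. At the transition state the reacting atoms form a ring of five atoms, and the aldehyde partner has the s-cis shape.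

The drawn structures leave several things open. How high is the climb out of the complex? Where on the path does its top lie? Do the two new bonds close side by side, or one after the other?

Two conventions are needed to follow the path. For the energies, barriers are counted from the complex of the two partners; unless something else is named they are given in electronic energy, in the gas phase, at B3LYP-D3(BJ)/def2-SVP. For the bonds, by bond order is meant the Wiberg bond order in the IAO basis, by charge the IAO charge.

The place to look is the pair of gaps that must close, the one between the two carbons and the one between oxygen and carbon. The calculation finds that at 26% of the stretch of the path in which the bonds change the electronic energy at B3LYP-D3(BJ)/def2-SVP in the gas phase is 17.0 kcal/mol above the complex of the two partners, with C5-C6 at 2.21 Å (bond order 0.27), O4-C9 at 2.42 Å (0.16). How much further on is the summit? In the computed profile the transition state comes at 29% of the stretch of the path in which the bonds change. The energy at that summit is a barrier in electronic energy above the complex of the two partners at B3LYP-D3(BJ)/def2-SVP in the gas phase that comes to 17.1 kcal/mol. A single-point energy on the same geometries yields a barrier in electronic energy above the complex of the two partners at ωB97M-V/def2-TZVP//B3LYP-D3(BJ)/def2-SVP in the gas phase that comes to 18.8 kcal/mol.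

Beyond the summit the same two contacts remain the thing to watch, now with the question of what each has become on the product side of the hill, and of where the energy stands relative to the starting complex. At 74% of the stretch of the path in which the bonds change the electronic energy at B3LYP-D3(BJ)/def2-SVP in the gas phase is 4.1 kcal/mol below the complex of the two partners, with C5-C6 at 1.62 Å (bond order 0.87), O4-C9 at 1.96 Å (0.61).

There remains the question of sequence. It is put to each new bond separately, by asking where on the path that bond has made the middle of its own change. For the carbon-carbon contact, C5-C6 reaches half of its change at 40% of the stretch of the path in which the bonds change. For the oxygen-carbon contact, O4-C9 reaches half of its change at 58% of that stretch. Is there a resting point between the two closures? The computed profile has its own reply: the path runs in one stage. As for the sequence itself, along the path O4-C9 lags behind C5-C6.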